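`CC1(C)[C@H](Cl)[C@@H:9]2[C:2](=O)[O:3][C@H:6]1[CH:5]=[CH:7]2`

The bicyclic reactant has two bridgehead carbons, C9 and C6. C9 carries the lactone carbonyl carbon C2, the alkene carbon C7 and a ring carbon that bears a chlorine atom. C6 carries the lactone oxygen O3, the alkene carbon C5 and a ring carbon that bears two methyl groups. These two substituted carbons are bonded to each other and form a saturated bridge between the bridgeheads. The step as drawn is `CC1(C)[C@H](Cl)[C@@H:9]2[C:2](=O)[O:3][C@H:6]1[CH:5]=[CH:7]2>>O=[C:2]=[O:3].CC1(C)[C@H](Cl)[CH:9]=[CH:7][CH:5]=[CH:6]1`. The step drawn here, read from left to right, is a retro-Diels-Alder loss of carbon dioxide from the bicyclic adduct of a 2-pyrone and an alkene. Two bonds break, C9-C2 and C6-O3, and the C2 and O3 unit leaves as carbon dioxide, in which O3-C2 rises to a double bond. In the remaining carbocycle, C9-C7 rises to a double bond, C5-C6 rises to a double bond and C7-C5 drops to a single bond. That carbocycle has six ring atoms.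

The forecaster reasoned that the two saturated bridge carbons would stay out of conjugation with the forming diene. It expected their groups to raise the starting energy slightly, which would lower the barrier a little against an unsubstituted parent. The chlorine should have little effect on the step. The forecaster reasoned that carbon dioxide would bring two very strong carbon-oxygen double bonds as a drive. It reasoned that the opening of the bicyclic framework and the gain of diene conjugation would add to that drive. It expected the loss of two sigma bonds and of the ester stabilisation to work against them. The forecaster expected a clearly downhill but not enormous reaction energy, since the departing fragment would already be well stabilised in the ester.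

For all that comes next, the level is ωB97M-V/def2-TZVP//B3LYP-D3(BJ)/def2-SVP in the gas phase, the energies are given in electronic energy and a barrier is counted from the reactant at its lowest located minimum, unless something else is named. The calculation gives a 39.7 kcal/mol barrier at ωB97M-V/def2-TZVP//B3LYP-D3(BJ)/def2-SVP in the gas phase, in electronic energy, above the reactant at its lowest located minimum for this step. The blind forecast of 30.0 kcal/mol for the barrier in electronic energy above the reactant at its lowest located minimum at ωB97M-V/def2-TZVP//B3LYP-D3(BJ)/def2-SVP in the gas phase was 9.7 kcal/mol too low. The path has its own starting point, which gives a 39.7 kcal/mol barrier at ωB97M-V/def2-TZVP//B3LYP-D3(BJ)/def2-SVP in the gas phase, in electronic energy, above the minimum at the reactant end of the path.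

Other levels enter next: on the geometries optimised at B3LYP-D3(BJ)/def2-SVP, the saddle point's and those of the minima on both sides, the barrier in electronic energy above the reactant at its lowest located minimum in the gas phase comes to 32.6 kcal/mol at B3LYP-D3(BJ)/def2-SVP, 41.8 kcal/mol at M06-2X/6-31G(d), 38.0 kcal/mol at PBE0-D3(BJ)/def2-SVP, 36.5 kcal/mol at PBE0-D3(BJ)/def2-TZVP and 39.7 kcal/mol at ωB97M-V/def2-TZVP. Against the geometry's own level, from B3LYP-D3(BJ)/def2-SVP to M06-2X/6-31G(d)//B3LYP-D3(BJ)/def2-SVP the barrier, counted from the reactant at its lowest located minimum, rises by 9.2 kcal/mol; both barriers are in electronic energy in the gas phase. Two further shifts belong beside it: from B3LYP-D3(BJ)/def2-SVP to PBE0-D3(BJ)/def2-SVP//B3LYP-D3(BJ)/def2-SVP the barrier, counted from the reactant at its lowest located minimum, rises by 5.4 kcal/mol; both barriers are in electronic energy in the gas phase; from B3LYP-D3(BJ)/def2-SVP to PBE0-D3(BJ)/def2-TZVP//B3LYP-D3(BJ)/def2-SVP the barrier, counted from the reactant at its lowest located minimum, rises by 3.9 kcal/mol; both barriers are in electronic energy in the gas phase. Continuum media enter last: the barrier, counted from the reactant at its lowest located minimum, falls by 2.0 kcal/mol on the way from the gas phase into a conductor-like polarizable continuum model of acetonitrile, at B3LYP-D3(BJ)/def2-SVP, in electronic energy, and the barrier, counted from the reactant at its lowest located minimum, falls by 1.7 kcal/mol on the way from the gas phase into the SMD (solvation model based on density) continuum model of acetonitrile, at B3LYP-D3(BJ)/def2-SVP, in electronic energy. For the other solvent, the barrier, counted from the reactant at its lowest located minimum, moves by 1.0 kcal/mol on the way from the gas phase into a conductor-like polarizable continuum model of toluene, at B3LYP-D3(BJ)/def2-SVP, in electronic energy: the two values count as about the same, and the barrier, counted from the reactant at its lowest located minimum, moves by 0.7 kcal/mol on the way from the gas phase into the SMD (solvation model based on density) continuum model of toluene, at B3LYP-D3(BJ)/def2-SVP, in electronic energy: the two values count as about the same.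

The step ends with a reaction energy of -8.5 kcal/mol at ωB97M-V/def2-TZVP//B3LYP-D3(BJ)/def2-SVP in the gas phase, in electronic energy, between the minima at the two ends of the path. The geometry's own level gives a reaction energy of -12.6 kcal/mol at B3LYP-D3(BJ)/def2-SVP in the gas phase, in electronic energy, between the minima at the two ends of the path. Full separation yields a reaction energy of -4.3 kcal/mol at ωB97M-V/def2-TZVP//B3LYP-D3(BJ)/def2-SVP in the gas phase, in electronic energy, between the separate, relaxed molecules of the two sides. The blind forecast of -18.0 kcal/mol for the reaction energy in electronic energy between the separate, relaxed molecules of the two sides at ωB97M-V/def2-TZVP//B3LYP-D3(BJ)/def2-SVP in the gas phase was 13.7 kcal/mol too low.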